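The ring of atoms in which the bonds change has four members at the saddle point of this step: `C[C:2]1([OH:8])ON[CH:5]=[N:3]1>>C[C:2]1=[N:3][CH:5]([OH:8])NO1`. A carbon-oxygen bond forms, a carbon-oxygen bond breaks, a carbon-nitrogen single bond becomes a double bond and a carbon-nitrogen double bond becomes a single bond: this pattern the step shares with the other members of its class, steps that start from one molecule, all from a public data set, all recomputed at one level. Membership goes by the changing bonds and by which of them share an atom, not by what else the molecule bears; the largest member has 9 non-hydrogen atoms. The reactant is a neutral five-membered ring that runs from C2 through a ring oxygen, a ring nitrogen bearing one hydrogen and C5 to N3, which is bonded back to C2. C2 is a saturated carbon: beside its two ring neighbours it bears a methyl group and the hydroxyl group of O8. C5 bears one hydrogen and is joined to N3 by the double bond of the drawing, and N3 bears no hydrogen. N3 is the one ring atom between C2 and C5 on that side of the ring. The four atoms of the ring at the saddle point are C2, O8, C5 and N3. In the step, C5-O8 forms and C2-O8 breaks, while C5-N3 drops to a single bond and C2-N3 rises to a double bond. The product has its new double bond at C2-N3: C2 now bears the methyl group, the ring oxygen and N3, and C5 bears its hydrogen, the hydroxyl group of O8, the ring nitrogen and N3. One level throughout, B3LYP-D3(BJ)/def2-SVP, geometries and harmonic frequencies included; 298.15 K, an ideal gas at 1 atm; in this class one molecule passes through the saddle point; each barrier is taken from the minimum at the reactant end of the path. From electronic to Gibbs free energy a barrier adds three changes: zero-point energy, thermal enthalpy, and entropy times minus the temperature. This step's barrier: 63.5 kcal/mol in electronic energy, 61.0 kcal/mol in free energy; the correction is -2.5 kcal/mol. -0.4 kcal/mol is the entropy term by itself: translation and nearly all rotation of the single molecule carry through to the saddle point unchanged. -1.5 kcal/mol is the median correction over 66 of the class's steps, and -2.9 kcal/mol to -0.5 kcal/mol holds four in five of them; the step told here lies inside that range. A margin of 1.4 kcal/mol around the electronic barrier less 1.5 kcal/mol took in at least four in five of these steps: keep it for a further step. The rule's answer for this step is 62.0 kcal/mol, the calculated barrier 61.0 kcal/mol; they part by 1.0 kcal/mol: inside the margin.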